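As a bench chemist I like to begin with what a person can draw. The forecaster could see the structures and which bonds change, and it could see no number from the calculation. The reaction as drawn is `c1(c(C(=O)N/N=C/c2c(C)nn(-c3ccccc3)[c:6]2[Cl:9])cc(Cl)cc1)C(=O)NC1CCCCC1.[n-:8]1cccc1>>C1CC(NC(=O)c2ccc(Cl)cc2C(N/N=C/c2c(C)nn([c:6]2-[n:8]2cccc2)-c2ccccc2)=O)CCC1.[Cl-:9]`.

What happens here is an attack by an anionic nucleophile on a halogen-bearing aromatic carbon.

In the drawing, C6 belongs to the five-membered ring of the substrate. It carries the chlorine and stands between the ring nitrogen bearing the phenyl group and the ring carbon bearing the side chain with its carbon-nitrogen double bond. N8 is the charged nitrogen of the pyrrolide. C6-N8 forms, C6-Cl9 breaks, and chloride leaves.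

The forecaster judged the ring to be weakly activated for this attack. It expected the neighbouring carbon-nitrogen double bond to be the one real acceptor, and it thought that this acceptor could take up too little charge for a stable addition intermediate. The forecaster pictured a single displacement, with the bond to chlorine stretching as N8 arrived. It expected that bond to be moderately stretched at the saddle point, and it expected the forming bond to N8 to remain clearly longer than in the product.

For the barrier, the forecaster reasoned that the two acidic amide-type hydrogens of the substrate would bind the anion strongly before any attack. It argued that the anion would have to give up much of this binding to reach C6. The forecaster combined that loss with the weak activation of the ring to reach its figure for the barrier.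

Now for the calculation. The neural network potential OrbMol v2 yielded both geometries and energies. Barriers count from the two partners' complex, in gas-phase free energy (Grimme's treatment of low modes, at 298 K and 1 atm).

Comparing the two sides of the step, the computation gives a -38.2 kcal/mol reaction energy between the two end minima, where the products lie together as one complex. The step has a 10.0 kcal/mol barrier. The blind guess of 20.0 kcal/mol for the barrier turned out 10.0 kcal/mol too high. Just one starting conformer and arrangement of the partners was followed.

Charges and Wiberg bond orders were computed with GFN2-xTB. The two changing bonds come next, with a C6-N8 bond order of 0.28 in the transition structure and a C6-Cl9 bond order of 0.96. As for the two partners, the pyrrolide has given up electron density at the saddle point, and the substrate has taken up electron density at the saddle point.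

Turning to distances, the computation shows C6-N8 of length 1.40 Å at the product end of the path and a C6-N8 distance of 2.16 Å in the transition state. The guess of 1.85 Å for C6-N8 ended up 0.31 Å too short.

On the chlorine side, the optimised structures have C6-Cl9 of length 1.70 Å at the start of the path and a C6-Cl9 distance of 1.73 Å at the saddle point. The guess of 2.05 Å for C6-Cl9 came out 0.32 Å too long. The potential imitates ωB97M-V with def2-TZVPD. A correction fitted to DFT on steps of this kind lowered the energy of the saddle point by three tenths of a kcal/mol.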